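Read from `C/[N:1]=[CH:4]/[N-:7][N+:3]#[C:9]c1cccnc1>>C[n:1]1[cH:4][n:7][n:3][c:9]1-c1cccnc1`, C9-N1 is the bond to be made, and what has to be given up is one of the three links of C9-N3 and one of the two links of C4-N1.

The step drawn here, read from left to right, is a ring closure of an N-imidoyl nitrile imine to a 4H-1,2,4-triazole.

The reactant `C/[N:1]=[CH:4]/[N-:7][N+:3]#[C:9]c1cccnc1` is an open chain. A methyl group is attached to N1, and N1 is doubly bonded to C4, which carries one hydrogen. C4 is singly bonded to N7, the atom with the formal negative charge. N7 is singly bonded to N3, the atom with the formal positive charge, and N3 is triply bonded to C9. C9 carries a pyridine ring, attached through a ring carbon one atom removed from the pyridine nitrogen. The reacting ends of the chain are N1 and C9.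

In the product `C[n:1]1[cH:4][n:7][n:3][c:9]1-c1cccnc1`, the new bond C9-N1 closes a five-membered ring, and the formal charges are gone. In one Kekulé drawing of that ring, C4-N1 drops to a single bond, N7-C4 rises to a double bond, and C9-N3 is a double bond. N1 now bears three ring and substituent bonds, to C4, C9 and the methyl carbon.

B3LYP-D3(BJ)/def2-SVP for energies, geometries and harmonic frequencies alike, an ideal gas at 298.15 K and 1 atm; in this class one molecule passes through the saddle point, and barriers count from the reactant at its lowest located minimum. The Gibbs free energy of activation is the electronic barrier plus the changes in zero-point energy and thermal enthalpy, plus the entropy term, which is minus the temperature times the change in entropy. This step's barrier: 5.8 kcal/mol in electronic energy, 6.4 kcal/mol in free energy; the correction is +0.6 kcal/mol. +1.6 kcal/mol is the entropy term by itself: translation and nearly all rotation of the single molecule carry through to the saddle point unchanged. 33 of this class's steps give a median correction of +0.7 kcal/mol; their middle four fifths span +0.4 kcal/mol to +1.2 kcal/mol; the step told here lies inside that range. An estimate for a further step of the class: its electronic barrier and 0.7 kcal/mol on top, give or take 0.5 kcal/mol; at least four counted steps in five bear that out. Here: 5.8 kcal/mol plus 0.7 kcal/mol makes 6.5 kcal/mol, against 6.4 kcal/mol computed: 0.1 kcal/mol apart, inside the margin.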